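`C1COC([C:4](=[O:7])[SiH3:2])O1`

Notes to self on this silicon step. C4 is the centre of it all: it carries O7 by a double bond, the silyl group through Si2, and a carbon of a ring. That ring has five members, two of them oxygen, and both of its oxygens sit next to the carbon that bears the acyl group. The step as drawn is `C1COC([C:4](=[O:7])[SiH3:2])O1>>C1COC([C:4][O:7][SiH3:2])O1`.

Reading across the arrow, Si2-C4 breaks and Si2-O7 forms. C4-O7 drops to a single bond. O7 now stands between C4 and Si2, and C4 keeps two bonds, one to O7 and one to the ring carbon. The ring and the three hydrogens on silicon are drawn alike on both sides.

The step drawn here, read from left to right, is a 1,2-shift of silicon from carbon to oxygen in an acylsilane.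

Open questions for this one saddle point: how high is it, how much does that number move when the energy method changes on fixed geometries, does a continuum medium shift it, and where does the path end?

Convention for these notes: what follows is electronic energy at ωB97M-V/def2-TZVP on geometries from B3LYP-D3(BJ)/def2-SVP in the gas phase wherever nothing else is named, with each barrier counted from the reactant at its lowest located minimum. On that footing, the calculation gives a 33.1 kcal/mol barrier in electronic energy above the reactant at its lowest located minimum at ωB97M-V/def2-TZVP//B3LYP-D3(BJ)/def2-SVP in the gas phase.

Now the other methods on the very same structures. Side by side, with the saddle point and the minima on both sides kept as optimised at B3LYP-D3(BJ)/def2-SVP, the barrier in electronic energy above the reactant at its lowest located minimum in the gas phase comes to 40.3 kcal/mol at B3LYP-D3(BJ)/def2-SVP, 38.3 kcal/mol at B3LYP-D3(BJ)/6-31G(d), 39.8 kcal/mol at PBE0-D3(BJ)/def2-SVP, 35.1 kcal/mol at PBE0-D3(BJ)/def2-TZVP and 33.1 kcal/mol at ωB97M-V/def2-TZVP.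

Next, each one against the setting that produced the geometries. Keeping the functional and swapping the basis set, set against B3LYP-D3(BJ)/def2-SVP, B3LYP-D3(BJ)/6-31G(d)//B3LYP-D3(BJ)/def2-SVP lowers the barrier, counted from the reactant at its lowest located minimum, by 2.0 kcal/mol, both in electronic energy in the gas phase. Swapping the functional and keeping the basis set, set against B3LYP-D3(BJ)/def2-SVP, PBE0-D3(BJ)/def2-SVP//B3LYP-D3(BJ)/def2-SVP moves the barrier, counted from the reactant at its lowest located minimum, by 0.5 kcal/mol, which counts as about the same, both in electronic energy in the gas phase. Swapping both, set against B3LYP-D3(BJ)/def2-SVP, PBE0-D3(BJ)/def2-TZVP//B3LYP-D3(BJ)/def2-SVP lowers the barrier, counted from the reactant at its lowest located minimum, by 5.2 kcal/mol, both in electronic energy in the gas phase.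

Last comes continuum solvent, one medium at a time, with two models for each medium.

Going from the gas phase to a conductor-like polarizable continuum model of acetonitrile at B3LYP-D3(BJ)/def2-SVP, in electronic energy, moves the barrier, counted from the reactant at its lowest located minimum, by 0.9 kcal/mol, which counts as about the same. Going from the gas phase to the SMD (solvation model based on density) continuum model of acetonitrile at B3LYP-D3(BJ)/def2-SVP, in electronic energy, moves the barrier, counted from the reactant at its lowest located minimum, by 0.9 kcal/mol, which counts as about the same.

Then the second medium. Going from the gas phase to a conductor-like polarizable continuum model of toluene at B3LYP-D3(BJ)/def2-SVP, in electronic energy, moves the barrier, counted from the reactant at its lowest located minimum, by 0.5 kcal/mol, which counts as about the same. Going from the gas phase to the SMD (solvation model based on density) continuum model of toluene at B3LYP-D3(BJ)/def2-SVP, in electronic energy, moves the barrier, counted from the reactant at its lowest located minimum, by 0.6 kcal/mol, which counts as about the same.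

That leaves the far end of the path, with Si2 on O7.

The step ends with a 36.3 kcal/mol reaction energy in electronic energy between the minima at the two ends of the path at B3LYP-D3(BJ)/def2-SVP in the gas phase. The step shows a 29.3 kcal/mol reaction energy in electronic energy between the minima at the two ends of the path at ωB97M-V/def2-TZVP//B3LYP-D3(BJ)/def2-SVP in the gas phase.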